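Student: What happens to the bonds in `CC[N+:5](=[CH2:3])[C-:6](C#N)[C:4](C(F)(F)F)=[O:1]>>CC[N:5]1[CH2:3][O:1][C:4](C(F)(F)F)=[C:6]1C#N`, and how high is the barrier?

Tutor: C3-O1 has to form, and it is the one new bond in the drawing. No bond is drawn as breaking outright, yet the bonds around it shift: N5-C3 drops to a single bond, C4-O1 drops to a single bond, and C6-C4 rises to a double bond. As drawn, from left to right, this step is a ring closure of an acyl azomethine ylide to a 4-oxazoline. The product holds a five-membered ring.

Now look at the groups. The ethyl group stands on N5, which bears the formal plus charge in the reactant. The formal minus charge stands on C6, which carries the cyano group, and C4 carries the trifluoromethyl group. Three questions are open. How far has C3-O1 come at the transition state? Do its two ends change in charge on the way there? And how high is the climb?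

The bond orders are of Wiberg's kind, in the IAO basis and the charges are IAO charges, at B3LYP-D3(BJ)/def2-SVP. The optimised saddle point has C3-O1 at 1.97 Å at the transition state, against C3-O1 at 1.45 Å at the product end of the path. In bond order the calculation puts it at C3-O1 with a bond order of 0.41 at the transition state, and C3-O1 has made 38% of its change in bond order. Around it, the same structure has C6-C4 with a bond order of 1.41, N5-C3 with a bond order of 1.43 and C4-O1 with a bond order of 1.41. This is an early transition state, and the path has a single stage.

Next, the charges at the two ends of the new bond. The carbon end holds -0.17 e on C3 at the reactant end of the path, then 0.00 e on C3 at the transition state. The oxygen end holds -0.44 e on O1 at the reactant end of the path, then -0.42 e on O1 at the transition state.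

That leaves the climb, and where the step ends. Unless something else is named, an energy here is a free energy (low modes after Grimme, 1 atm) at ωB97M-V/def2-TZVP on geometries from B3LYP-D3(BJ)/def2-SVP in the gas phase and a barrier is counted from the minimum at the reactant end of the path. For this ring closure the calculation gives a barrier of 8.8 kcal/mol in free energy (low modes after Grimme, 1 atm) above the minimum at the reactant end of the path at ωB97M-V/def2-TZVP//B3LYP-D3(BJ)/def2-SVP in the gas phase. The step closes with a reaction energy of -5.2 kcal/mol in free energy (low modes after Grimme, 1 atm) between the minima at the two ends of the path at ωB97M-V/def2-TZVP//B3LYP-D3(BJ)/def2-SVP in the gas phase.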